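A: In both molecules every bond stays in place, and start and end are drawn alike: `Nc1nccc(-c2c[c:7](C(NCc3ccccc3)=[O:5])[c:1](-[c:6]3[c:2]([CH3:3])ccc(Cl)[cH:10]3)[nH:9]2)n1` is case A, and `CO[C:11](=O)[c:16]1c(=O)n(Cc2ccccc2)c[cH:15][c:19]1-[c:20]1[c:14]([CH3:18])ccc[cH:17]1` is case B.

B: In each the step is a turn around the bond that joins two aromatic rings, by way of the flat form. Both carry a benzene ring on the moving bond, and its partner differs: a pyrrole ring in case A, a pyridone ring in case B. Case A also has a chlorine on its benzene ring, on the carbon bonded to C10, while the benzene ring of case B carries no such atom.

A: The neural network potential OrbMol v2 produced both energies and geometries. Let us begin with the neighbours in case A.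

B: Of the four atoms beside the axis of case A, C2 bears a methyl group, C10 bears a hydrogen, C7 bears an acyl carbon and N9 bears a hydrogen. In the flat form of case A C2 lines up with N9, and C10 with C7.

A: How does the bond turn?

B: The twist about C6-C1 of case A goes from about 60° in the form it leaves to 2° at the transition state and to about 60° in the form it reaches. The torsion C2-C6-C1-C7 of case A is -177° at the transition state.

A: Which contacts does the passage bring?

B: Where C2 of case A passes N9, the nearest approach is H3···H9 at 1.93 Å. At the transition state, where C10 of case A meets C7, H10···O5 is down to 2.14 Å.

A: And the frame around the moving bond?

B: The angle C6-C1-N9 of case A goes from 121° in the form it leaves to 123° at the transition state and to 122° in the form it reaches. C6-C1 of case A is 1.48 Å at all three points.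

A: Now the pyridone. Around C19-C20 of case B, C16 bears an acyl carbon, C15 bears a hydrogen, C14 bears a methyl group and C17 bears a hydrogen. In the flat form of case B C16 lines up with C17, and C15 with C14.

B: Across the pair, the methyl group meets a hydrogen on nitrogen in one molecule and a hydrogen on carbon in the other, and the acyl side meets a benzene hydrogen in both.

A: How does this bond turn?

B: The twist about C19-C20 of case B reads 0° at the transition state, against about 85° in the form it leaves and about 75° in the form it reaches. At the saddle point the torsion C16-C19-C20-C14 of case B comes to 179°.

A: Which contacts appear here?

B: Where C16 of case B passes C17, the nearest approach is C11···H17 at 2.05 Å. On the edge where C15 of case B faces C14, the closest contact at the saddle point is H15···H18 at 1.92 Å.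

A: And the frame?

B: The angle C15-C19-C20 of case B keeps the value 120° from start to end. C19-C20 of case B reads 1.51 Å at the saddle, against 1.49 Å in the form it leaves and 1.49 Å in the form it reaches.

A: Then the energies. Gas-phase electronic energy is meant, counted from the starting minimum.

B: We find a barrier of 4.9 kcal/mol for case A and a climb of 15.0 kcal/mol to the saddle point for case B.

A: Each barrier comes from one starting conformer only. What about the end forms?

B: End minus start of case A is 0.0 kcal/mol, too little to call one the lower. End minus start of case B is 0.5 kcal/mol, too little to call one the lower.

A: From case A to case B the barrier goes up by 10.1 kcal/mol. Look at the far ends as well: case A holds an aminopyrimidine and a benzyl amide, and case B holds a methyl ester and a benzyl group on the ring nitrogen.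

B: The molecules differ in more than the groups next to the axis. Each calculation followed the alignment given above.

A: Each molecule has a single located transition state here, and more may exist. One word remains on the method behind the figures.

B: The potential approximates ωB97M-V with def2-TZVPD.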